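The question is how high the barrier of the step `COC(=O)c1ccc(S[C:8]([O:7][CH2:6][CH:5]=[CH2:4])=[S:3])cc1>>COC(=O)c1ccc(S[C:8](=[O:7])[S:3][CH2:4][CH:5]=[CH2:6])cc1` stands, and what the word barrier covers for it.

As drawn, C8 carries S3 by a double bond, O7 by a single bond, and a third, unlabelled sulfur atom. That sulfur leads to a benzene ring with a methyl ester group para to it. O7 bears the allyl chain: C6 is a methylene end, C5 is the middle carbon, and C4 is the terminal methylene, doubly bonded to C5. Only hydrogen sits on these three carbons besides the chain itself. Comparing both sides, S3-C4 forms and O7-C6 breaks. C8-O7 rises to a double bond and S3-C8 drops to a single bond. C6-C5 rises to a double bond and C5-C4 drops to a single bond.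

The step drawn here, read from left to right, is a concerted [3,3] rearrangement of an O-allylic thiono compound to the S-allylic thiolo compound.

At the transition state in the calculation, the reacting atoms form a ring of six atoms, and its shape is boat.

From the structures the forecaster reasoned that the new carbonyl would be much stronger than the lost thiocarbonyl. It expected that gain to more than pay for a carbon-sulfur single bond replacing a carbon-oxygen single bond. The forecaster concluded that the product should lie below the reactant. The forecaster assumed that a boat path would pay a penalty through eclipsing across the forming ring. It judged that the long carbon-sulfur distances would keep this penalty small.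

Numbers need a convention first. Unless something else is named, an energy here is an electronic energy at ωB97M-V/def2-TZVP on geometries from B3LYP-D3(BJ)/def2-SVP in the gas phase, and a barrier is counted from the reactant at its lowest located minimum. The saddle point comes with a barrier in electronic energy above the reactant at its lowest located minimum at ωB97M-V/def2-TZVP//B3LYP-D3(BJ)/def2-SVP in the gas phase that comes to 31.1 kcal/mol. The blind forecast of 30.0 kcal/mol for the barrier in electronic energy above the reactant at its lowest located minimum at ωB97M-V/def2-TZVP//B3LYP-D3(BJ)/def2-SVP in the gas phase came out 1.1 kcal/mol too low, which counts as a hit.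

Bare electronic energy is only the first kind of energy in which the same saddle point can be quoted. Next stands a barrier in electronic energy with zero-point energy above the reactant at its lowest located minimum at ωB97M-V/def2-TZVP//B3LYP-D3(BJ)/def2-SVP in the gas phase that comes to 29.8 kcal/mol.

The enthalpy of activation is the enthalpy of the saddle point minus that of the reactant, with thermal energy and the pressure-volume term counted on top of the electronic and zero-point energies.

The calculation sets beside this a barrier in enthalpy above the reactant at its lowest located minimum at ωB97M-V/def2-TZVP//B3LYP-D3(BJ)/def2-SVP in the gas phase that comes to 29.5 kcal/mol. Free energy enters with a barrier in free energy (harmonic, 1 atm) above the reactant at its lowest located minimum at ωB97M-V/def2-TZVP//B3LYP-D3(BJ)/def2-SVP in the gas phase that comes to 30.0 kcal/mol. The treatment of the low modes brings a barrier in free energy (low modes after Grimme, 1 atm) above the reactant at its lowest located minimum at ωB97M-V/def2-TZVP//B3LYP-D3(BJ)/def2-SVP in the gas phase that comes to 30.1 kcal/mol. The other standard state appears in a barrier in free energy (harmonic, 1 M) above the reactant at its lowest located minimum at ωB97M-V/def2-TZVP//B3LYP-D3(BJ)/def2-SVP in the gas phase that comes to 30.0 kcal/mol and in a barrier in free energy (low modes after Grimme, 1 M) above the reactant at its lowest located minimum at ωB97M-V/def2-TZVP//B3LYP-D3(BJ)/def2-SVP in the gas phase that comes to 30.1 kcal/mol.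

Now the geometries stay fixed and the level changes. On the geometries optimised at B3LYP-D3(BJ)/def2-SVP, the saddle point's and those of the minima on both sides, the barrier in electronic energy above the reactant at its lowest located minimum in the gas phase comes to 25.7 kcal/mol at B3LYP-D3(BJ)/def2-SVP, 24.2 kcal/mol at B3LYP-D3(BJ)/6-31G(d), 27.6 kcal/mol at PBE0-D3(BJ)/def2-TZVP and 31.1 kcal/mol at ωB97M-V/def2-TZVP. Two of the levels can also be set beside the level of the geometries. Set against B3LYP-D3(BJ)/def2-SVP, B3LYP-D3(BJ)/6-31G(d)//B3LYP-D3(BJ)/def2-SVP lowers the barrier, counted from the reactant at its lowest located minimum, by 1.5 kcal/mol, both in electronic energy in the gas phase. Set against B3LYP-D3(BJ)/def2-SVP, PBE0-D3(BJ)/def2-TZVP//B3LYP-D3(BJ)/def2-SVP raises the barrier, counted from the reactant at its lowest located minimum, by 1.9 kcal/mol, both in electronic energy in the gas phase.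

The shifts for a surrounding medium come last. Going from the gas phase to a conductor-like polarizable continuum model of toluene at B3LYP-D3(BJ)/def2-SVP, in electronic energy, lowers the barrier, counted from the reactant at its lowest located minimum, by 1.2 kcal/mol, and going from the gas phase to the SMD (solvation model based on density) continuum model of toluene at B3LYP-D3(BJ)/def2-SVP, in electronic energy, lowers the barrier, counted from the reactant at its lowest located minimum, by 1.4 kcal/mol. Going from the gas phase to a conductor-like polarizable continuum model of acetonitrile at B3LYP-D3(BJ)/def2-SVP, in electronic energy, lowers the barrier, counted from the reactant at its lowest located minimum, by 2.2 kcal/mol, and going from the gas phase to the SMD (solvation model based on density) continuum model of acetonitrile at B3LYP-D3(BJ)/def2-SVP, in electronic energy, lowers the barrier, counted from the reactant at its lowest located minimum, by 2.5 kcal/mol.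

The step leads to `C=CCSC(=O)Sc1ccc(C(=O)OC)cc1`. The step has a reaction energy of -15.3 kcal/mol in electronic energy between the minima at the two ends of the path at ωB97M-V/def2-TZVP//B3LYP-D3(BJ)/def2-SVP in the gas phase. The path shows a reaction energy of -14.2 kcal/mol in electronic energy between the minima at the two ends of the path at B3LYP-D3(BJ)/def2-SVP in the gas phase. The two sides show a reaction energy of -13.4 kcal/mol in electronic energy between the separate, relaxed molecules of the two sides at ωB97M-V/def2-TZVP//B3LYP-D3(BJ)/def2-SVP in the gas phase. The blind forecast of -14.0 kcal/mol for the reaction energy in electronic energy between the separate, relaxed molecules of the two sides at ωB97M-V/def2-TZVP//B3LYP-D3(BJ)/def2-SVP in the gas phase came out 0.6 kcal/mol too low, which counts as a hit.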